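A: How high is the barrier for this nickel alkyl?

B: Start with the drawing: `[Ni:5]([Cl:2])([CH2:3][CH2:1]c1cc(Br)c2cc(C(=O)NCc3ccccc3)c(nc2c1O)C)<-[P:6](C1CCCCC1)(C1CCCCC1)C1CCCCC1>>[NiH:5]<-1([Cl:2])(<-[P:6](C2CCCCC2)(C2CCCCC2)C2CCCCC2)<-[CH2:3]=[CH:1]1c1c(O)c2nc(c(cc2c(Br)c1)C(NCc1ccccc1)=O)C`. What happens here is the loss of a beta hydrogen from a nickel alkyl to the metal.

A: Which method stands behind this step?

B: OrbMol v2 (a neural network potential) provided the energies and structures.

A: What sits on the metal?

B: In the starting complex Ni5 holds tricyclohexylphosphine and chloride. The alkyl chain runs from Ni5 through C3 to C1, and C1 carries a quinoline ring with a hydroxyl, a bromide, a methyl and a benzyl amide on it. As the drawing has it, Ni5-H1 forms, and C1-H1 breaks; C1 joins Ni5 as part of the bound alkene. It is not drawn, but at the start H1 and C1 are already held by Ni5, an agostic contact.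

A: Take the forecast first.

B: The forecaster saw the structures, the type of step, the method and a remark on the start, and no number. The forecaster reasoned that the held contact had already paid much of the cost of bringing the carbon-hydrogen bond to the metal. Only a short slide of H1 from C1 onto Ni5 remained, and it therefore anticipated a small barrier, little beyond the loss of the agostic stabilisation. It judged the arrival of the hydrogen across from the weak chloride, and away from the strongly donating phosphine, to be the favourable arrangement. It also thought the aryl ring on C1 would stabilise the developing alkene, although the ortho hydroxyl and the twist of the crowded ring limited the gain, and it gave the bromide and the distant amide little weight. Weighing the nickel-carbon and carbon-hydrogen bonds lost against the nickel-hydrogen bond and the weaker alkene bond gained, it took the step to be slightly uphill. It reasoned that an uphill step pointed to a fairly late transition state, with the new metal-hydrogen bond almost formed.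

A: Now the calculation.

B: OrbMol v2 was fitted to ωB97M-V/def2-TZVPD, and a small network trained at that level on like steps corrected the electronic energies. The complex was taken as a singlet throughout. Energies are gas-phase electronic energy, measured from the starting form. A 2.5 kcal/mol barrier separates the first minimum from the transition state. The barrier comes from a single initial conformer. The guess for the barrier, 5.5 kcal/mol, was 3.0 kcal/mol too high.

A: And the final form?

B: Counted from the start, the final form is 1.1 kcal/mol higher. On end minus start the forecaster said 3.0 kcal/mol, which is 1.9 kcal/mol too high.

A: How firm are these energies?

B: One barrier of the step, forward or back, lies near the error of the method. Electronic energies contain no zero-point energy, and a hydrogen moves in this step. With zero-point energy the reverse barrier lies under one kcal/mol.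

A: How does the hydrogen travel?

B: C1-H1 is 1.24 Å in the first minimum. In the first minimum Ni5-C1 is 2.10 Å. Ni5-H1 goes from 1.58 Å through 1.43 Å in the transition structure to 1.44 Å. On Ni5-H1 in the transition structure the forecaster gave 1.47 Å, which is 0.04 Å too long. The saddle-point length of C1-H1 is left out, as the method fixes it less well.

A: And the carbon chain and the other ligands?

B: C3-C1 goes from 1.47 Å in the first minimum to 1.39 Å in the transition structure and to 1.36 Å in the second minimum. In the first minimum Ni5-C3 is 1.89 Å, at the saddle point 2.01 Å. Ni5-P6 comes to 2.19 Å in the transition state, against 2.27 Å in the first minimum and 2.14 Å in the second minimum. In the first minimum Ni5-Cl2 is 2.19 Å, at the transition state 2.23 Å, in the second minimum 2.25 Å. The angle C3-Ni5-Cl2 reads 93° at the transition state, against 96° in the first minimum and 85° in the second minimum. On Ni5, C3 lies opposite P6 at the start and the former H1 opposite Cl2 at the end, and no rearranged form was examined.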